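What can be said before any number is asked for? Start with the groups. In `FC(F)(F)[C:2]#[N+:5][O-:7]` the carbon C2 carries the trifluoromethyl group and is bonded to N5, and N5 is bonded to O7, the end atom that bears the formal negative charge. In `COC[CH:3]=[CH2:9]` the double bond joins C3 and C9: C3 carries the methoxymethyl group and one hydrogen, while C9 is a bare methylene end.

Each molecule thus offers two reacting ends, and each end of one can meet either end of the other. Two bonds must form in any case, and a ring of five atoms closes from C2, N5, O7, C3 and C9. What has to be settled is which pairs meet. On the path named substituted carbon at oxygen, C2-C9 and O7-C3 form: `FC(F)(F)[C:2]#[N+:5][O-:7].COC[CH:3]=[CH2:9]>>COC[C@@H:3]1[O:7][N:5]=[C:2](C(F)(F)F)[CH2:9]1`. On the path named substituted carbon at carbon, C2-C3 and O7-C9 form: `FC(F)(F)[C:2]#[N+:5][O-:7].COC[CH:3]=[CH2:9]>>COC[C@H:3]1[C:2](C(F)(F)F)=[N:5][O:7][CH2:9]1`. On each path the double bond between C3 and C9 drops to a single bond, and the triple bond between C2 and N5 drops to a double bond.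

Which pairing should have the lower barrier? The forecaster reasoned that the substituted ends C2 and C3 should stay apart. It thought that the small O7 should go to C3 and that C2 should go to C9. It thought that the frontier orbitals would also match C2 with C9. The forecaster expected that the substituted carbon at oxygen path would have the lower barrier.

Unless something else is named, an energy here is an electronic energy at ωB97M-V/def2-TZVP on geometries from B3LYP-D3(BJ)/def2-SVP in the gas phase, and a barrier is counted from the separated molecules. The blind forecast that the substituted carbon at oxygen path would have the lower barrier does not hold: the barrier in electronic energy above the separated molecules at ωB97M-V/def2-TZVP//B3LYP-D3(BJ)/def2-SVP in the gas phase on the substituted carbon at carbon path, 10.2 kcal/mol, and that on the substituted carbon at oxygen path, 10.7 kcal/mol, are about the same.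

How far apart are the two numbers? The barrier in electronic energy above the separated molecules at ωB97M-V/def2-TZVP//B3LYP-D3(BJ)/def2-SVP in the gas phase of the substituted carbon at oxygen path and that of the substituted carbon at carbon path lie 0.5 kcal/mol apart, which counts as about the same. The substituted carbon at carbon path and the substituted carbon at oxygen path lie too close to name a winner.

Next come the transition states, and a measure has to be fixed for them: the charges are IAO charges and the bond orders are of Wiberg's kind, in the IAO basis, at B3LYP-D3(BJ)/def2-SVP. Where on the path do they stand? The transition state is early in both paths. Do the forming bonds and the atoms C2 and O7 tell the paths apart? The two paths are about the same in the mean share of their change in bond order that the two forming bonds have made, the charge on C2 and the charge on O7, all at the transition state.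

What remains to compare is the balance between the two forming bonds at each saddle point, and the charges on the carbons of the old double bond. For the balance, the synchronicity at the transition state of the substituted carbon at oxygen path, 0.82, is smaller than that at the transition state of the substituted carbon at carbon path, 0.90. And what of C3 and C9? The calculation puts a charge of -0.30 e on C9 at the transition state of the substituted carbon at oxygen path beside a charge of -0.11 e on C3. Across the fork stand a charge of -0.14 e on C3 at the transition state of the substituted carbon at carbon path and a charge of -0.25 e on C9.

Do the two product rings differ in energy? The reaction energy in electronic energy between the separate, relaxed molecules of the two sides at ωB97M-V/def2-TZVP//B3LYP-D3(BJ)/def2-SVP in the gas phase on the substituted carbon at carbon path, -57.2 kcal/mol, and that on the substituted carbon at oxygen path, -58.0 kcal/mol, are about the same.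

How far do the barriers hang on the method? The calculation also has a 5.2 kcal/mol barrier in electronic energy above the separated molecules at B3LYP-D3(BJ)/def2-SVP in the gas phase on the substituted carbon at carbon path. Beside it stands a 6.2 kcal/mol barrier in electronic energy above the separated molecules at B3LYP-D3(BJ)/def2-SVP in the gas phase on the substituted carbon at oxygen path.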